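`c1ccc([C:2]#[N+:9][CH2-:3])cc1.FC(F)(F)OC[C:8]#[CH:7]>>FC(F)(F)OC[C:8]1=[CH:7][C:2](c2ccccc2)=[N:9][CH2:3]1`

`[CH:2]#[N+:9][CH2-:3].FC(F)(F)OC[C:8]#[CH:7]>>FC(F)(F)OC[C:8]1=[CH:7][CH:2]=[N:9][CH2:3]1`

The pair shown is made of two reactions of a single class: each time, from left to right as drawn, a 1,3-dipolar cycloaddition of a nitrile ylide to an alkyne.

Both reactions share one alkyne and one three-atom chain of the ylide. The alkyne has C7 at its terminal end and C8 at its internal end, with the trifluoromethoxymethyl group on C8, and the ylide chain runs from C2 through N9 to the methylene end C3. On the left-hand side of each reaction stand two separate molecules, the ylide and the alkyne. In the ylide, N9 carries a formal positive charge and C3 a formal negative charge. On the right-hand side stands one neutral molecule with a ring of five atoms. The ring runs from C2 through C7, C8 and C3 to N9. The right-hand side has two bonds that the left-hand side lacks: C2-C7 and C3-C8. As drawn, no bond is gone outright. C7-C8 is a triple bond on the left-hand side and a double bond on the right-hand side. The carbon-nitrogen triple bond of the ylide likewise appears as a double bond in the ring. One group is changed. The phenyl member has a phenyl group on C2, and the hydrogen member has a hydrogen on C2. On each side the group sits directly on an atom whose bonds change: on the left-hand side on the carbon of the triple bond, and on the right-hand side on the ring carbon bonded to C7.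

The reaction energies compared are electronic ones, from the single level B3LYP-D3(BJ)/def2-SVP; the same structures, those optimised in the gas phase, are used in both media; reaction energies are ranked with their signs, the more negative being the lower, and not ranked at 1.0 kcal/mol or less apart; both reaction energies are defined alike: the difference between the separate, relaxed molecules of the two sides, with the left-hand side subtracted.

In the gas phase the reaction energy of the phenyl member is -96.7 kcal/mol and that of the hydrogen member -95.3 kcal/mol, so that the phenyl member lies 1.4 kcal/mol lower.

The phenyl member has a reaction energy of -95.8 kcal/mol in a conductor-like polarizable continuum model of acetonitrile, the hydrogen member one of -94.0 kcal/mol; the two differ by 1.8 kcal/mol, with the phenyl member the lower.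

The difference, the hydrogen member's reaction energy less the phenyl member's, is what a formal exchange would cost or give: the hydrogen member's reaction forwards together with the phenyl member's backwards.

Between the gas phase and the conductor-like model of acetonitrile the shifts in reaction energy are +0.9 kcal/mol for the phenyl member, +1.3 kcal/mol for the hydrogen member; with its sign, the difference is +1.4 kcal/mol before and +1.8 kcal/mol after the change, 0.4 kcal/mol apart.

For 330 counted pairs from 305 reactions of the class, by size, reaction energies shift by 1.0 kcal/mol in the median and differences change by 0.3 kcal/mol; eight in ten differences change by no more than 0.6 kcal/mol; ranking is possible in the gas phase for 193 pairs: in the conductor-like model of acetonitrile the ranking comes out the same in 177, opposite in none, too close to call in 16; this pair is one of the pairs counted for the class.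

Looking ahead to the next pair of this class, carry the difference in the gas phase over unchanged; eight times out of ten the difference in the conductor-like model of acetonitrile lies within 0.6 kcal/mol of that; of the 193 ranked pairs the ranking survives in 177; single reaction energies are shifted at least twice as much, 1.0 kcal/mol against 0.3 kcal/mol in the median; the counts compare one setting with the other and give no verdict on the continuum model.

For this pair the rule is off by 0.4 kcal/mol, a miss within the 0.6 kcal/mol that covers eight pairs in ten; and the phenyl member keeps the lower reaction energy from the gas phase to the conductor-like model of acetonitrile.

How often such an estimate holds was counted on some computed cases of the class; for further cases it may hold less often.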